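I start with the ring in which the bonds change, and I write the step out to see it: `CS(=O)(=O)[N:9]=[N+:3]=[N-:5].CCO[C:8]#[CH:7]>>CCO[c:8]1[n:9](S(C)(=O)=O)[n:3][n:5][cH:7]1`. At the saddle point the reacting atoms form a ring of five atoms: N9, N3, N5, C7 and C8.

Now I read the structures. The azide is the chain N9, N3, N5. N9 carries the methanesulfonyl group through sulfur. N3 bears the positive formal charge and N5 the negative one. The other molecule has a triple bond, C8-C7. C8 carries the ethoxy group through oxygen, and C7 carries a hydrogen. In the product, N9 is bonded to C8 and N5 to C7. So the chain and the two carbons close a ring. That settles it: two bonds form, N9-C8 and N5-C7. Nothing breaks. C8-C7 is a triple bond on the left and a ring bond on the right. N9-N3 and N3-N5 are drawn as double bonds on the left and stand in the ring on the right.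

The step drawn here, read from left to right, is a 1,3-dipolar cycloaddition of an azide to an alkyne.

The saddle point and the minima on both sides were optimised at B3LYP-D3(BJ)/def2-SVP. Every other level here is a single point on those structures. So I have two questions. How high is the barrier at each level? And how far apart do the levels put it?

I fix the convention now: the level is B3LYP-D3(BJ)/def2-SVP in the gas phase, the energies are given in electronic energy and a barrier is counted from the separated molecules, unless something else is named.

I take the neighbour in name next, B3LYP-D3(BJ)/def2-TZVP. It differs from the geometry's level in the basis set alone. Going from B3LYP-D3(BJ)/def2-SVP to B3LYP-D3(BJ)/def2-TZVP//B3LYP-D3(BJ)/def2-SVP, in electronic energy in the gas phase, raises the barrier, counted from the separated molecules, by 4.5 kcal/mol.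

Then I take M06-2X/6-311+G(d,p). It differs in functional and in basis set. Going from B3LYP-D3(BJ)/def2-SVP to M06-2X/6-311+G(d,p)//B3LYP-D3(BJ)/def2-SVP, in electronic energy in the gas phase, raises the barrier, counted from the separated molecules, by 6.9 kcal/mol.

Now the heights, in that same order: keeping the structures of the saddle point and of the minima on both sides as B3LYP-D3(BJ)/def2-SVP gave them, the barrier in electronic energy above the separated molecules in the gas phase is 5.9 kcal/mol at B3LYP-D3(BJ)/def2-SVP, 10.4 kcal/mol at B3LYP-D3(BJ)/def2-TZVP and 12.8 kcal/mol at M06-2X/6-311+G(d,p).

One question is left: what lies between the two sides of the drawn step? I take the same three levels in the same order. I begin with a -71.5 kcal/mol reaction energy in electronic energy between the separate, relaxed molecules of the two sides at B3LYP-D3(BJ)/def2-SVP in the gas phase. Next I write down a -61.1 kcal/mol reaction energy in electronic energy between the separate, relaxed molecules of the two sides at B3LYP-D3(BJ)/def2-TZVP//B3LYP-D3(BJ)/def2-SVP in the gas phase. I finish with a -68.4 kcal/mol reaction energy in electronic energy between the separate, relaxed molecules of the two sides at M06-2X/6-311+G(d,p)//B3LYP-D3(BJ)/def2-SVP in the gas phase.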